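`Fc1ccc([NH2+:5][BH3-:4])cc1.C[N:3]=[CH2:2]>>Fc1ccc([NH:5][BH2:4])cc1.C[NH:3][CH3:2]`

`C1CCC([NH2+:5][BH3-:4])C1.C[N:3]=[CH2:2]>>C1CCC([NH:5][BH2:4])C1.C[NH:3][CH3:2]`

The two reactions shown share their class: either one, taken from left to right as drawn, is a transfer of two hydrogens from an amine borane to an imine.

One swap between the two: the group on N5 is a 4-fluorophenyl ring in the 4-fluorophenyl member and a cyclopentyl ring in the cyclopentyl member. Left-hand side of each: the amine borane, with N5 drawn positive and carrying the group and H5, and B4 drawn negative and carrying H4 and two further hydrogens; beside it the imine, a methylene end C2 double-bonded to N3, which bears a methyl group. Right-hand side of each: two neutral molecules, the boron compound that holds N5 and B4, and an amine with two methyl groups on N3, one of them C2. The bond changes are the same for both members. Two bonds are new: H5-N3 and H4-C2. Two are gone: H5-N5 and B4-H4. C2-N3 drops to a single bond. The swapped group sits directly on N5, on the left and on the right, and N5 is an atom whose bonds change. The ring carbon bound to N5 is next to that atom. The fluorine of the 4-fluorophenyl member is further off, on the ring carbon para to that one.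

Right-hand side less left-hand side, taken between the separate, relaxed molecules of the two sides: that is either member's reaction energy; lower means further towards the negative; at 1.0 kcal/mol or less apart, two reaction energies are too close to call; the four reaction energies are electronic energies, computed at B3LYP-D3(BJ)/def2-SVP; reactants and products keep their gas-phase structures, and the solvent model is applied to these in a single-point calculation. In the gas phase the reaction energy of the 4-fluorophenyl member is -35.1 kcal/mol and that of the cyclopentyl member -29.7 kcal/mol; the two differ by 5.4 kcal/mol, with the 4-fluorophenyl member the lower. Taken in a conductor-like polarizable continuum model of acetonitrile, the reaction energy is -25.5 kcal/mol in the 4-fluorophenyl member's case and -20.5 kcal/mol in the cyclopentyl member's; the two differ by 5.0 kcal/mol, with the 4-fluorophenyl member the lower. Subtracting the 4-fluorophenyl member's reaction energy from the cyclopentyl member's gives the energy of a formal exchange: the cyclopentyl member's reaction forwards, the 4-fluorophenyl member's backwards. From the gas phase to the conductor-like model of acetonitrile, +9.6 kcal/mol is the shift of the 4-fluorophenyl member's reaction energy and +9.2 kcal/mol that of the cyclopentyl member's; with its sign, the difference is +5.4 kcal/mol before and +5.0 kcal/mol after the change, 0.4 kcal/mol apart. Within the class (151 counted pairs from 125 reactions), by size, reaction energies shift by 10.8 kcal/mol in the median and differences change by 0.5 kcal/mol; eight in ten differences change by no more than 1.1 kcal/mol; of 95 pairs with a lower member in the gas phase, that member is still the lower in the conductor-like model of acetonitrile in 91, the other one in none, and the call is too close in 4; this pair is part of that count. Looking ahead to the next pair of this class, the difference in the gas phase is kept as the estimate in the conductor-like model of acetonitrile, with 1.1 kcal/mol either way covering eight cases out of ten; of the 95 ranked pairs the ranking survives in 91; one reaction energy alone shifts by 10.8 kcal/mol in the median, at least double the 0.5 kcal/mol of a difference; the 1.1 kcal/mol reflects how the differences scatter, not how accurate the continuum model is. This pair: a change of 0.4 kcal/mol in the difference, within the 1.1 kcal/mol that covers eight pairs in ten; the ranking is the same both times: the 4-fluorophenyl member lies lower in the gas phase and in the conductor-like model of acetonitrile.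

How often such an estimate holds was counted on some computed cases of the class; for further cases it may hold less often.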